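`C[C:4](C)=[S+:5][O-:7].FC(F)[C:9]1=[CH:3]CCC1`

As drawn, C4 of the sulfine bears two methyl groups and is doubly bonded to S5, which carries O7, while C9 of the alkene bears a difluoromethyl group and C3, the other carbon of its double bond, bears one hydrogen. The whole step is drawn as `C[C:4](C)=[S+:5][O-:7].FC(F)[C:9]1=[CH:3]CCC1>>C[C:4]1(C)[S:5][O:7][C@@:9]2(C(F)F)CCC[C@@H:3]12`. As drawn, from left to right, this step is a 1,3-dipolar cycloaddition of a sulfine (a thiocarbonyl oxide) to an alkene. The ring that holds the reacting double bond sits under the dipole's middle atom, and the group on that ring's reacting carbon points away from that atom. Two molecules stand on the left. The dipole is neutral overall, with a positive formal charge on S5 and a negative one on O7. The alkene is a cyclopentene, a ring of five carbons made up of C9, C3 and three methylene groups. One molecule stands on the right, a bicycle of two five-membered rings that share C3 and C9. Its new ring holds C4, S5, O7, C9 and C3. C4-C3 forms as a new bond, between the carbon with the two methyl groups and the carbon with the hydrogen. O7-C9 forms as a new bond and places the oxygen on the carbon with the difluoromethyl group. C4-S5 drops to a single bond, and C3-C9 drops to a single bond. S5 and O7 carry no formal charge in the product. The drawing fixes the configuration at C9 and at C3, the two stereocentres of the product. Reaction energies are differences between the separate, relaxed molecules of the two sides; both levels are run on one set of geometries, from B3LYP-D3(BJ)/def2-SVP; the energies are electronic, in the gas phase. From B3LYP-D3(BJ)/def2-SVP to ωB97M-V/def2-TZVP this step's reaction energy goes from -43.3 kcal/mol to -34.9 kcal/mol; the shift is +8.4 kcal/mol. Over 512 counted steps of this class, the median shift is +8.1 kcal/mol and eight of ten fall between +6.5 kcal/mol and +9.6 kcal/mol; this step, not one of those counted, lies inside that span. With a further step of this class in hand, the class's rule gives that step's reaction energy at ωB97M-V/def2-TZVP as the one at B3LYP-D3(BJ)/def2-SVP plus 8.1 kcal/mol, with a margin of 1.6 kcal/mol, that span's farthest reach from its median; what the margin covers is the shift's spread among the counted steps, not the error of either level. For this step the rule yields -43.3 kcal/mol plus 8.1 kcal/mol, that is -35.2 kcal/mol; at ωB97M-V/def2-TZVP the calculation gives -34.9 kcal/mol; the difference, 0.3 kcal/mol, is inside the margin.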